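A: Start from the drawn structures. The amino member is `[H]/N=[C:1]([O:7]N)/[CH:3]=[CH:8]\C`, the hydroxy member is `[H]/N=[C:1]([O:7]O)/[CH:3]=[CH:8]\C`. In each, O7 hangs on the imine carbon C1, and C1 is joined through C3 to C8, which bears a methyl group.

B: And the step itself?

A: `[H]/N=[C:1]([O:7]N)/[CH:3]=[CH:8]\C>>C[CH:8]([O:7]N)[CH:3]=[C:1]=N` for the amino member. C1-O7 breaks, C8-O7 forms, and the reacting atoms C1, C3, C8 and O7 make a ring of four atoms at the transition state. The hydroxy member does the same with its own group on O7.

B: Where does the varied group sit?

A: On O7 itself, the atom that gives up one bond and takes on another. An amino group in one case, a hydroxy group in the other.

B: What would one expect from that alone?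

A: The forecaster pictured a polar bridged transition state in which O7 would carry negative charge. It reasoned that the barrier should depend mainly on how well the migrating group tolerates that charge. The forecaster argued that the hydroxy neighbour would pull density from O7 and should leave the bond to C1 readier to stretch. It thought the amino neighbour might help the attack on C8, but that this help would count for less than the poorer leaving group. The forecaster expected the hydroxy member to have the lower barrier by a small margin.

B: Conventions, please.

A: For all energies, the level is ωB97M-V/def2-TZVP//B3LYP-D3(BJ)/def2-SVP in the gas phase and the energies are given in electronic energy, unless something else is named; a barrier is counted from the minimum at the reactant end of the path. On the ranking, the blind forecast that the hydroxy member would have the lower barrier holds: the barrier in electronic energy above the minimum at the reactant end of the path at ωB97M-V/def2-TZVP//B3LYP-D3(BJ)/def2-SVP in the gas phase for the amino member, 64.4 kcal/mol, is higher than that for the hydroxy member, 60.8 kcal/mol.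

B: How wide is the gap?

A: The barrier in electronic energy above the minimum at the reactant end of the path at ωB97M-V/def2-TZVP//B3LYP-D3(BJ)/def2-SVP in the gas phase of the hydroxy member lies 3.6 kcal/mol below that of the amino member. The blind forecast of 2.5 kcal/mol for the gap by which the hydroxy member would lie below the other, both barriers taken in electronic energy above the minimum at the reactant end of the path at ωB97M-V/def2-TZVP//B3LYP-D3(BJ)/def2-SVP in the gas phase, came out 1.1 kcal/mol too small, which counts as a hit.

B: Now the transition states. The group sits on O7, and the breaking bond is the one I ask about at the start.

A: A note on terms: by bond order is meant the Wiberg bond order in the IAO basis, at B3LYP-D3(BJ)/def2-SVP. In the optimised saddle points, the two members are about the same in the C1-O7 distance, the mean share of their change in bond order that the two forming and breaking bonds have made and the synchronicity, all at the transition state.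

B: And the forming bond?

A: There the calculation finds that C8-O7 at the transition state of the amino member, 2.09 Å, is longer than that bond at the transition state of the hydroxy member, 2.04 Å.

B: Inside each member, how do the two distances stand?

A: In the amino case C1-O7 at the transition state of the amino member, 2.03 Å, is shorter than C8-O7, 2.09 Å, and at the transition state of the amino member, C1-O7 is further along than C8-O7. For the hydroxy case, C8-O7 at the transition state of the hydroxy member, 2.04 Å, and C1-O7, 2.02 Å, are about the same.

B: Position along the path?

A: The transition state is central in both members.

B: Where does the step end?

A: At the ketenimine products `CC(C=C=N)ON` and `CC(C=C=N)OO`; the reaction energy in electronic energy between the minima at the two ends of the path at ωB97M-V/def2-TZVP//B3LYP-D3(BJ)/def2-SVP in the gas phase for the amino member, 14.8 kcal/mol, and that for the hydroxy member, 14.6 kcal/mol, are about the same.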